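`C[c:4]1[n:5][cH:2][cH:3][n:7][n:10]1.O=C(C(F)(F)F)[CH:11]=[CH2:9]`

The bonds to make are C4-C11 and C3-C9, and C11-C9 drops to a single bond: `C[c:4]1[n:5][cH:2][cH:3][n:7][n:10]1.O=C(C(F)(F)F)[CH:11]=[CH2:9]>>C[C@:4]12[N:5]=[CH:2][C@H:3]([N:7]=[N:10]1)[CH2:9][C@H:11]2C(=O)C(F)(F)F`. As drawn, from left to right, this step is a Diels-Alder reaction of an azine with an alkene. The azine, `C[c:4]1[n:5][cH:2][cH:3][n:7][n:10]1`, is a six-membered ring of three carbons and three nitrogens. C4 carries a methyl group and stands between N5 and N10; from N5 the ring runs on through C2, C3 and N7 to N10. C2 and C3 each carry a hydrogen. The alkene, `[CH2:9]=[CH:11]C(=O)C(F)(F)F`, has a methylene end at C9. C11, at its other end, carries one hydrogen and the carbonyl carbon of a ketone, whose other side is a trifluoromethyl group. C4-C11 is a new bond between the ring carbon with the methyl group and the alkene carbon with the ketone. C3-C9 is a new bond between a ring carbon with a hydrogen and the methylene end. Inside the old ring, N10-N7 rises to a double bond and N5-C2 rises to a double bond. C4-N10, C4-N5, N7-C3 and C2-C3 each drop to a single bond. The product, `C[C@@:4]12[N:5]=[CH:2][C@@H:3]([CH2:9][C@H:11]1C(=O)C(F)(F)F)[N:7]=[N:10]2`, is bicyclic, with C4 and C3 as bridgeheads joined by three bridges of two atoms each: N5 and C2, N10 and N7, C11 and C9. At C4 the methyl group now shares the carbon with N5, N10 and C11; at C3 a hydrogen shares it with C2, N7 and C9. Both levels are run on one set of geometries, from B3LYP-D3(BJ)/def2-SVP; reaction energies are differences between the separate, relaxed molecules of the two sides; the comparison is of electronic energies in the gas phase. For this step the calculation gives a reaction energy of -12.3 kcal/mol at B3LYP-D3(BJ)/def2-SVP and of -15.3 kcal/mol at ωB97M-V/def2-TZVP, a shift of -3.0 kcal/mol. Among the 586 steps counted for this class, the median shift is -3.8 kcal/mol, with eight of ten between -5.1 kcal/mol and -2.7 kcal/mol; this step is among those counted and lies inside that span. With a further step of this class in hand, take 3.8 kcal/mol off the value at B3LYP-D3(BJ)/def2-SVP, and the result estimates that step's reaction energy at ωB97M-V/def2-TZVP, with a margin of 1.3 kcal/mol, that span's farthest reach from its median; the margin tells how well the one level can stand in for the other in this class, not how accurate either is. For this step the rule yields -12.3 kcal/mol less 3.8 kcal/mol, that is -16.1 kcal/mol, against -15.3 kcal/mol at ωB97M-V/def2-TZVP, 0.8 kcal/mol away, inside the margin.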